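To the forecaster, the first thing to look at was the six-membered ring of the reactant, with sulfur and oxygen side by side in it. The step as drawn is `O=[S@:6]1[O:5][CH2:4][CH:1]=[CH:8][C@@H:3]1c1ccc(Br)cc1>>O=[S:6]=[O:5].Brc1ccc(/[CH:3]=[CH:8]\[CH:1]=[CH2:4])cc1`. The step drawn here, read from left to right, is a retro-hetero-Diels-Alder loss of sulfur dioxide from a sultine to a diene. The ring runs from S6 through O5, C4, C1 and C8 to C3, and it holds one double bond, between C1 and C8. C3 carries the bromophenyl group, and C4 is a methylene end. Two bonds break, C3-S6 and C4-O5. C3-C8 and C1-C4 each rise to a double bond, C8-C1 drops to a single bond, and O5-S6 rises to a double bond.

The forecaster reasoned that C3-S6 was long and weak to begin with. It reasoned that the bromophenyl group on C3 would spread out the partial radical or cationic character building up at that carbon. The carbon-oxygen bond at the unsubstituted methylene was thought to be stronger. From this the forecaster concluded that C3-S6 should stretch further at the transition state than C4-O5. The forecaster argued that the aryl group and the gain in conjugation should hold the barrier down. It judged that the two sides would lie close in energy, and that the transition state should be central.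

The question of the lengths comes next, and the carbon-sulfur bond opens it. The optimised reactant has a C3-S6 distance of 1.89 Å at the reactant end of the path. The saddle point has a C3-S6 distance of 2.39 Å at the transition state, and the forecast of 2.50 Å for C3-S6 was 0.11 Å too long, which counts as a hit. The carbon-oxygen bond begins the path with a C4-O5 distance of 1.43 Å at the reactant end of the path. At the saddle point the same bond shows a C4-O5 distance of 1.91 Å at the transition state. The forecast of 2.00 Å for C4-O5 was 0.09 Å too long, which counts as a hit.

The transition state is endo, and the reacting atoms in it form a ring of six atoms. How far have the bonds come by that point? The bond orders are of Wiberg's kind, in the IAO basis and the charges are IAO charges, at B3LYP-D3(BJ)/def2-SVP. The two bonds that break carry a C3-S6 bond order of 0.34 at the transition state and a C4-O5 bond order of 0.45. In the carbon skeleton of the diene the computed structure has a C3-C8 bond order of 1.34, a C1-C4 bond order of 1.37 and a C8-C1 bond order of 1.48. The link between sulfur and oxygen that ends up in sulfur dioxide stands at an O5-S6 bond order of 1.10. Turning to the charges, the ring oxygen has -0.56 e on O5 at the reactant end of the path and -0.66 e on O5 at the transition state. Sulfur has 1.23 e on S6 at the reactant end of the path and 1.24 e on S6 at the transition state. Set against the two ends of the path, C3-S6 stands at 60% of its change in bond order, and C4-O5 stands at 54% of its change in bond order. The two breaking bonds have made 57% of their change in bond order on average, and the structure shows a synchronicity of 0.94 at the transition state. Along the path the bonds change in one stage. As for the position of the saddle point on the path, the blind forecast that the transition state would be central holds: this is a central transition state.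

The remaining question concerns the energy. The level is ωB97M-V/def2-TZVP//B3LYP-D3(BJ)/def2-SVP in the gas phase and the energies are given in electronic energy, unless something else is named; a barrier is counted from the reactant at its lowest located minimum. The overall balance of the step comes as a reaction energy in electronic energy between the separate, relaxed molecules of the two sides at ωB97M-V/def2-TZVP//B3LYP-D3(BJ)/def2-SVP in the gas phase that comes to 8.5 kcal/mol. At this level, the separate products lie further uphill than the forecaster expected when it judged the two sides close in energy. Continuum media come next. Going from the gas phase to the SMD (solvation model based on density) continuum model of acetonitrile at B3LYP-D3(BJ)/def2-SVP, in electronic energy, moves the barrier, counted from the reactant at its lowest located minimum, by 0.2 kcal/mol, which counts as about the same. Going from the gas phase to the SMD (solvation model based on density) continuum model of toluene at B3LYP-D3(BJ)/def2-SVP, in electronic energy, moves the barrier, counted from the reactant at its lowest located minimum, by 0.2 kcal/mol, which counts as about the same. The height of the climb itself remains. On the geometries optimised at B3LYP-D3(BJ)/def2-SVP, the saddle point's and those of the minima on both sides, the barrier in electronic energy above the reactant at its lowest located minimum in the gas phase comes to 22.6 kcal/mol at B3LYP-D3(BJ)/def2-SVP, 28.5 kcal/mol at M06-2X/def2-TZVP, 31.3 kcal/mol at ωB97X-D/def2-SVP, 27.4 kcal/mol at ωB97X-D/def2-TZVP and 28.7 kcal/mol at ωB97M-V/def2-TZVP. The blind forecast of 22.0 kcal/mol for the barrier in electronic energy above the reactant at its lowest located minimum at ωB97M-V/def2-TZVP//B3LYP-D3(BJ)/def2-SVP in the gas phase was 6.7 kcal/mol too low.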